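`C[Si](C)(C)/[CH:5]=[CH:7]/[CH2:2][SiH:6](C)C>>C[Si](C)(C)[C@H:5]([SiH:6](C)C)[CH:7]=[CH2:2]`

`CC(C)(C)/[CH:5]=[CH:7]/[CH2:2][SiH:6](C)C>>CC(C)(C)[C@H:5]([SiH:6](C)C)[CH:7]=[CH2:2]`

The two reactions shown share their class: either one, taken from left to right as drawn, is a 1,3-silyl shift of an allylsilane.

The trimethylsilyl member and the tert-butyl member share a chain of three carbon atoms, C2, C7 and C5, and a silicon atom, Si6, that carries two methyl groups and one hydrogen atom. On the left-hand side of each reaction, Si6 is bonded to the methylene end C2, C2 is singly bonded to C7, and C7 is doubly bonded to C5. On the right-hand side, Si6 is bonded to C5, and the chain ends in a vinyl group, with C7 doubly bonded to the terminal C2. In both members the new bond Si6-C5 forms and Si6-C2 breaks, while C2-C7 rises to a double bond and C7-C5 drops to a single bond. The one group changed is the substituent on C5: a trimethylsilyl group in the trimethylsilyl member, bonded to C5 through its silicon atom, and a tert-butyl group in the tert-butyl member, bonded to C5 through its quaternary carbon atom. This group therefore sits on an atom whose bonds change. On the left-hand side, C7 and C2 stand between C5 and Si6; on the right-hand side, the group and Si6 are both bonded to C5.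

Which member has the lower, that is the more negative, reaction energy is said only for differences above 1.0 kcal/mol; the structures of reactants and products were optimised once, at B3LYP-D3(BJ)/def2-SVP, and both levels use them; gas phase and electronic energy are common to the four reaction energies; for both members the reaction energy is taken between the reactant and the product, each at its lowest located minimum, right-hand side less left-hand side.

The trimethylsilyl member has a reaction energy of -0.7 kcal/mol at M06-2X/def2-TZVP, the tert-butyl member one of 4.1 kcal/mol: the trimethylsilyl member is lower in reaction energy by 4.8 kcal/mol.

At ωB97M-V/def2-TZVP the reaction energy of the trimethylsilyl member is -0.5 kcal/mol and that of the tert-butyl member 4.0 kcal/mol; the difference comes to 4.5 kcal/mol, and the lower value belongs to the trimethylsilyl member.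

Run the tert-butyl member's reaction forwards and the trimethylsilyl member's backwards, on paper: the energy of that exchange is the tert-butyl member's reaction energy less the trimethylsilyl member's.

The trimethylsilyl member's reaction energy shifts by +0.2 kcal/mol between M06-2X/def2-TZVP and ωB97M-V/def2-TZVP; the tert-butyl member's shifts by -0.1 kcal/mol; the difference between the two changes by 0.3 kcal/mol, from +4.8 kcal/mol to +4.5 kcal/mol.

The count for this class covers 245 pairs built from 186 reactions: one reaction energy shifts by 0.5 kcal/mol and a pair's difference by 0.2 kcal/mol (median sizes); in eight pairs out of ten the difference changes by 0.6 kcal/mol at most; 123 pairs can be ranked at M06-2X/def2-TZVP, and at ωB97M-V/def2-TZVP the ranking is unchanged in 99, reversed in none and lost, as too close, in 24; this pair was itself counted.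

On a further pair from this class, the difference at M06-2X/def2-TZVP is kept as the estimate at ωB97M-V/def2-TZVP, with 0.6 kcal/mol either way covering eight cases out of ten; the ranking is kept in 99 of 123 ranked pairs; for a single reaction energy the median shift is 0.5 kcal/mol, two times the difference's 0.2 kcal/mol or more; whether either level is right in itself, these counts do not say.

The rule, applied to this pair, misses by 0.3 kcal/mol, within the 0.6 kcal/mol allowed; at M06-2X/def2-TZVP as at ωB97M-V/def2-TZVP, the lower reaction energy belongs to the trimethylsilyl member.

How often such an estimate holds was counted on some computed cases of the class; for further cases it may hold less often.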